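Two bonds have to be made and one broken in `CO[Si:9]C.Fc1ccc([SiH3:3])cc1>>CO[Si@H:9](C)[SiH2:3]c1ccc(F)cc1`: Si9-Si3 forms, Si9-H3 forms, Si3-H3 breaks. On the left, Si9 is bonded to a methoxy oxygen and a methyl carbon and to nothing else. Si3 carries the fluorophenyl ring and three hydrogens, H3 among them. On the right, Si9 has four neighbours: that oxygen, that methyl carbon, Si3 and the former H3. Si3 keeps the ring and two hydrogens. So H3 has changed silicon atoms, and the two silicon atoms are joined. The step drawn here, read from left to right, is an insertion of a silylene into the Si-H bond of a hydrosilane.

Where do the structures of this step come from? The saddle point and the minima on both sides were optimised at B3LYP-D3(BJ)/def2-SVP, and every other level named below is a single point on those geometries. Here the level is B3LYP-D3(BJ)/def2-SVP in the gas phase, energies are told in electronic energy and a barrier is measured from the separated molecules, save where something else is named.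

What does a change of level do to the barrier? Take the single points in turn, with the same structures under each. From B3LYP-D3(BJ)/def2-SVP to M06-2X/6-311+G(d,p)//B3LYP-D3(BJ)/def2-SVP the barrier, counted from the separated molecules, rises by 1.7 kcal/mol; both barriers are in electronic energy in the gas phase. The second single point stands on those geometries too, and from B3LYP-D3(BJ)/def2-SVP to PBE0-D3(BJ)/def2-TZVP//B3LYP-D3(BJ)/def2-SVP the barrier, counted from the separated molecules, falls by 6.6 kcal/mol; both barriers are in electronic energy in the gas phase.

How high, then, is the saddle point at each level? Level after level on the same structures (the saddle point and the minima on both sides, from B3LYP-D3(BJ)/def2-SVP), the barrier in electronic energy above the separated molecules in the gas phase reads 7.4 kcal/mol at B3LYP-D3(BJ)/def2-SVP, 9.1 kcal/mol at M06-2X/6-311+G(d,p) and 0.8 kcal/mol at PBE0-D3(BJ)/def2-TZVP.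

The barrier can also be counted from another starting point. How high does the saddle point stand above the complex of the two partners? For that starting point the calculation has a 6.7 kcal/mol barrier above the complex of the two partners, in electronic energy at PBE0-D3(BJ)/def2-TZVP//B3LYP-D3(BJ)/def2-SVP in the gas phase.

What of the product side, with `CO[Si@H:9](C)[SiH2:3]c1ccc(F)cc1` as the molecule on the right? Si9-Si3 and Si9-H3 are present in it, and Si3-H3 is lost. The level of the geometries brings a reaction energy that comes to -41.6 kcal/mol between the separate, relaxed molecules of the two sides, in electronic energy at B3LYP-D3(BJ)/def2-SVP in the gas phase. Beside it stands a reaction energy that comes to -39.9 kcal/mol between the separate, relaxed molecules of the two sides, in electronic energy at M06-2X/6-311+G(d,p)//B3LYP-D3(BJ)/def2-SVP in the gas phase. The remaining level has a reaction energy that comes to -46.1 kcal/mol between the separate, relaxed molecules of the two sides, in electronic energy at PBE0-D3(BJ)/def2-TZVP//B3LYP-D3(BJ)/def2-SVP in the gas phase.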